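Take the reaction as drawn: `[BH3-:9][NH3+:7].COC[CH:5]=[O:3]>>[BH2:9][NH2:7].COC[CH2:5][OH:3]`. What sits on boron? B9 carries three hydrogens, one of them H9, and a single bond to N7, and the drawing gives B9 a formal minus charge. What sits on nitrogen? N7 also carries three hydrogens, one of them H7, and it bears the formal plus charge.

Now look at the other molecule. C5 is the carbonyl carbon of an aldehyde: it holds one hydrogen, a double bond to O3 and a methoxymethyl group. O3 has C5 as its only neighbour. You can see that the methoxy group stays outside the bonds that change.

What has happened on the right-hand side? C5 now holds two hydrogens, the former H9 among them, and O3 holds the former H7, so the aldehyde has become an alcohol. B9 has lost H9 and N7 has lost H7, so each keeps two hydrogens, and the formal charges are gone.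

Count the bonds with me. How many must form? Two: H9-C5 and H7-O3. How many must break? Two as well: B9-H9 and H7-N7. C5-O3 drops to a single bond. Notice where each hydrogen goes: the one from boron ends on carbon, and the one from nitrogen ends on oxygen. All of these changes belong to the same step.

How high is the step that does all this? Each number in a solvent rests on single points at the gas-phase geometries, in electronic energy at B3LYP-D3(BJ)/def2-SVP, and is set against the gas phase; the barrier is counted from the complex of the two partners; up to 0.5 kcal/mol counts as about the same. The calculation finds a barrier of 9.1 kcal/mol in the gas phase. The conductor-like model raises the barrier by 2.1 kcal/mol in acetonitrile and raises it by 1.2 kcal/mol in toluene. SMD raises the barrier by 3.6 kcal/mol in acetonitrile and raises it by 1.7 kcal/mol in toluene. The two continuum models part most for acetonitrile: SMD gives a barrier 1.5 kcal/mol higher than the conductor-like model. By charge is meant the IAO charge. As drawn, the named atoms are the boron B9, the nitrogen N7, the hydrogens H9 and H7, the carbonyl carbon C5 and the carbonyl oxygen O3; at them H9-C5 and H7-O3 form, B9-H9 and H7-N7 break, and C5-O3 drops to a single bond. At the transition state the named atoms bear about as much charge, signs aside, as at the reactant end of the path. Take 100 steps computed alike whose named atoms bear about as much charge, signs aside, at the transition state: acetonitrile in the conductor-like model lowers the barrier in 51 of them, leaves it about the same in 33 and raises it in 16; this step is among the 16 with the higher barrier; in SMD acetonitrile raises this step's barrier.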